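You have two molecules in front of you, and the first thing to read off is what sits on the reacting atoms: `[H]/N=[C:7](\N)[N:1](O)CC.[CH4:8]>>[H]/N=[C:7](\N)[CH3:8].CC[NH:1]O`. A carbon-carbon bond forms, a hydrogen-nitrogen bond forms, a carbon-hydrogen bond breaks and a carbon-nitrogen bond breaks: this step and the other members of its class, steps that start from two molecules, taken from a public data set and computed anew, share this pattern of bonds. For the class it counts which bonds change and which of them share an atom, nothing else in the molecules; no member has more than 10 non-hydrogen atoms. Look at `[H]/N=[C:7](\N)[N:1](O)CC` and you find C7 bearing three nitrogens: an imino nitrogen through a double bond, an amino nitrogen, and N1. What does N1 carry? A hydroxyl group and an ethyl group, joined through its methylene carbon, and no hydrogen of its own. C7 carries no hydrogen either. And the partner? It is methane, `[CH4:8]`, and you see C8 with four hydrogens, one of them named H8. Which bonds change between these named atoms? On the methane side, the H8-C8 bond breaks; on the other side, the N1-C7 bond breaks. Where do the freed ends go? You then get the new bond C8-C7, and in `[H]/N=[C:7](/[CH3:8])N` C7 bears a methyl group beside its imino and amino groups. You also get the new bond N1-H8, and in `CC[NH:1]O` N1 bears a hydrogen beside its hydroxyl and ethyl groups. At the saddle point the reacting atoms C7, N1, H8 and C8 form a ring of four atoms, and each of them holds two of the bonds that change.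

Gas phase, electronic energies, barriers from the separated molecules; the geometries come from B3LYP-D3(BJ)/def2-SVP. The barrier of this step: 81.0 kcal/mol at M06-2X/def2-TZVP; 80.3 kcal/mol at ωB97M-V/def2-TZVP; the move, -0.7 kcal/mol. Its class, 130 steps computed alike, has a median of 0.0 kcal/mol for that change, with eight of ten from -0.9 kcal/mol to +0.5 kcal/mol: this step lies inside that span. The class's median move is small, 0.0 kcal/mol, so it is the allowance that counts; for a next step computed alike expect the barrier at ωB97M-V/def2-TZVP within 0.9 kcal/mol of its barrier at M06-2X/def2-TZVP plus the class's median: the sum lay that near in eight of ten or more of the steps counted. Taken as it is, this step's barrier at M06-2X/def2-TZVP misses the one at ωB97M-V/def2-TZVP by 0.7 kcal/mol; with the median added the sum reads 81.0 kcal/mol and misses by 0.7 kcal/mol: within the allowance. This step belongs to the 130 steps counted.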